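Let us put the step on the board and look at it slowly: `C[C:2](CC#N)=[CH2:4].C[C:7](=[O:10])[O:3][OH:8]>>C[C@@:2]1(CC#N)[CH2:4][O:8]1.C[C:7]([OH:10])=[O:3]`. The forecaster reasoned that O8 would pass onto C2 and C4 at once, with O8-O3 stretching and H8 swinging from O8 toward O10.

As drawn, from left to right, this step is an epoxidation of an alkene by a peracid (the Prilezhaev reaction). Partner A is `[CH2:4]=[C:2](C)CC#N`, which bears C2 and C4, and partner B is `C[C:7](=[O:10])[O:3][OH:8]`, which bears O3, C7, O8, H8 and O10.

Let us read the drawing before we go on. In partner A, C2 carries a methyl group and a cyanomethyl group, and C4 is a methylene end joined to C2 by the double bond. In partner B, C7 carries a methyl group, the carbonyl oxygen O10 and O3, and O3 is joined to O8, which holds H8. On the right of the arrow, `C[C@@:2]1(CC#N)[CH2:4][O:8]1` holds a ring of three atoms, and the other product is `C[C:7](=[O:3])[OH:10]`. So C4-O8 and C2-O8 form, H8-O10 forms, and O8-H8 and O8-O3 break. Reading the two sides against each other, we also see that C4-C2 drops to a single bond, O3-C7 rises to a double bond and C7-O10 drops to a single bond.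

Back to the forecaster, who has nothing but this drawing. The forecaster judged that the methyl group on C2 would help the attack on the double bond. The forecaster argued that the cyano group would cancel part of that help. On balance the barrier should resemble that of a modestly activated alkene. The forecaster expected C4-O8 to stay long at the saddle point. O8-H8 should be slightly stretched and near a normal covalent length because H8 should still sit on O8. The forecaster concluded that long forming bonds, a moderately stretched O8-O3 and an unmoved proton would mean an early transition state.

We turn now to the calculation, and we begin with the saddle point itself, which has a single imaginary frequency of 443i cm-1. Let us walk round it one bond at a time. At the methylene end, the optimised structure has C4-O8 measuring 2.05 Å at the transition state. The forecast of 2.00 Å for C4-O8 turned out 0.05 Å too short, which counts as a hit. Across the ring-to-be, at the other carbon, we find C2-O8 measuring 2.04 Å.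

Now the proton, where we begin from the reactant: the computed structure has O8-H8 measuring 0.99 Å at the reactant end of the path, and then O8-H8 measuring 1.02 Å at the transition state. The forecast of 1.01 Å for O8-H8 turned out 0.01 Å too short, which counts as a hit. On the far side of H8 we read H8-O10 measuring 1.56 Å. Between the two oxygens the calculation has O8-O3 measuring 1.43 Å at the reactant end of the path, and then O8-O3 measuring 1.85 Å at the transition state.

Lengths alone leave us wanting a second measure. For that, charges are IAO charges and bond orders are Wiberg bond orders in the IAO basis, at B3LYP-D3(BJ)/def2-SVP. How far has each bond come? C4-O8 has made 36% of its change in bond order at the transition state, and C2-O8 has made 33% of its change in bond order. O8-O3 has made 48% of its change in bond order. H8-O10 has made 17% of its change in bond order, and O8-H8 has made 14% of its change in bond order. On average the several forming and breaking bonds stand at 30% of their change in bond order. Stepping back to the saddle point as a whole, the blind forecast that the transition state would be early holds: the saddle point is early. Along the path the bonds change in one stage.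

What about the electrons between the two molecules? Partner A has given up 0.34 e of charge at the transition state, and partner B has taken up 0.34 e of charge at the transition state. On the oxygen that leaves with the acid, we set O3 with a charge of -0.16 e at the reactant end of the path beside O3 with a charge of -0.35 e at the transition state.

Now the energies, where the level is M06-2X/def2-TZVP//B3LYP-D3(BJ)/def2-SVP in the gas phase, the energies are given in electronic energy and a barrier is counted from the separated molecules, unless something else is named. Over the whole step the calculation gives a reaction energy that comes to -53.9 kcal/mol in electronic energy between the separate, relaxed molecules of the two sides at M06-2X/def2-TZVP//B3LYP-D3(BJ)/def2-SVP in the gas phase. We can also pull the saddle point apart into its two partners. The electronic distortion energy of partner A at B3LYP-D3(BJ)/def2-SVP in the gas phase, 1.9 kcal/mol, is smaller than that of partner B, 29.0 kcal/mol. The 1.9 kcal/mol of electronic energy to distort partner A, the 29.0 kcal/mol of electronic energy to distort partner B and the electronic interaction energy of -18.3 kcal/mol between them add up to the barrier of 12.6 kcal/mol in electronic energy above the separated molecules at B3LYP-D3(BJ)/def2-SVP in the gas phase.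

That leaves the climb itself, which we compare across the methods on the board. On the geometries optimised at B3LYP-D3(BJ)/def2-SVP, the saddle point's and those of the minima on both sides, the barrier in electronic energy above the separated molecules in the gas phase comes to 12.6 kcal/mol at B3LYP-D3(BJ)/def2-SVP, 14.3 kcal/mol at B3LYP-D3(BJ)/def2-TZVP, 16.2 kcal/mol at PBE0-D3(BJ)/def2-SVP, 20.9 kcal/mol at ωB97X-D/6-311+G(d,p) and 28.2 kcal/mol at M06-2X/def2-TZVP. The blind forecast of 15.5 kcal/mol for the barrier in electronic energy above the separated molecules at M06-2X/def2-TZVP//B3LYP-D3(BJ)/def2-SVP in the gas phase turned out 12.7 kcal/mol too low. On the same geometries the more reliable ωB97M-V/def2-TZVP gives this step a barrier of 24.0 kcal/mol.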